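The reaction `CC(=O)O[C:3]1=[CH:5][CH:2]=[CH:7][C@H:9]1[SiH:1](C)C>>CC(=O)O[C@:3]1([SiH:1](C)C)[CH:5]=[CH:2][CH:7]=[CH:9]1` asks for one bond to be made, Si1-C3, and one to be broken, Si1-C9. The step drawn here, read from left to right, is a [1,5]-sigmatropic shift of a silyl group around a cyclopentadiene ring.

The reactant is a five-membered carbon ring. Going round it, the atoms run C3, C5, C2, C7 and C9, and C9 closes back onto C3. As drawn, the ring holds two double bonds, one between C3 and C5 and one between C2 and C7, and C9 is its one saturated carbon. C9 carries one hydrogen and the silyl group. That group is a silicon atom, Si1, with one hydrogen and two methyl groups on it, and all three stay on silicon through the step. C3 carries an acetate group, joined to the ring through its single-bonded oxygen, and no bond inside that group changes. C5, C2 and C7 each carry one hydrogen, and these stay in place as well. C3 and C9 are neighbours in the ring, so the silyl group passes from one ring carbon to the next one. The ring bonds answer to this change. C3-C5 drops to a single bond and C2-C7 drops to a single bond. C5-C2 rises to a double bond and C9-C7 rises to a double bond. What is new in the product is C3, now the saturated ring carbon, bearing both the acetate oxygen and the silyl group, and C9, which keeps its hydrogen and now stands in a double bond.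

Barriers from the reactant at its lowest located minimum, in electronic energy, in the gas phase, on geometries optimised at B3LYP-D3(BJ)/def2-SVP. Between B3LYP-D3(BJ)/def2-SVP and B3LYP-D3(BJ)/def2-TZVP this step's barrier moves by +0.7 kcal/mol: from 16.3 kcal/mol to 17.0 kcal/mol. In its class, 212 steps computed alike, the same change comes to -0.1 kcal/mol in the median and to between -0.5 kcal/mol and +0.3 kcal/mol in eight of ten: this step lies over the upper end of that span. A small median move, -0.1 kcal/mol: on a next step of this class computed alike allow for 0.4 kcal/mol around the barrier at B3LYP-D3(BJ)/def2-SVP with the median added: so near the sum came to the barrier at B3LYP-D3(BJ)/def2-TZVP in eight of ten or more of these steps. Held against this step: the sum, 16.2 kcal/mol, lies 0.8 kcal/mol from the barrier at B3LYP-D3(BJ)/def2-TZVP, 17.0 kcal/mol: outside the allowance.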